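In the step `C/[N:9]=[CH:5]/[CH:4]=[CH:1]\[O:7][C:6](=O)c1cccc([N+](=O)[O-])c1>>C[N:9](/[CH:5]=[CH:4]\[CH:1]=[O:7])[C:6](=O)c1cccc([N+](=O)[O-])c1`, what has to change at the labelled atoms, and what does the barrier of this step say, beside those of its class, for a next step of that class?

N9-C6 has to be made and O7-C6 has to be broken. The step drawn here, read from left to right, is a 1,5-shift of an acyl group from oxygen to nitrogen. The reactant `C/[N:9]=[CH:5]/[CH:4]=[CH:1]\[O:7][C:6](=O)c1cccc([N+](=O)[O-])c1` holds an open chain of five atoms, N9, C5, C4, C1 and O7, with an imine at one end and an acylated oxygen at the other. N9 carries a methyl group and stands in a double bond to C5. C5, C4 and C1 each carry one hydrogen. C5 is joined to C4 by a single bond, and C4 is joined to C1 by a double bond, across which C5 and O7 stand cis. O7 is bonded to C1 and to C6, and is the oxygen of an enol ester. C6 carries a doubly bonded oxygen and a benzene ring, and that ring bears a nitro group meta to the carbon attached to C6. No bond of the ring or of the nitro group changes in this step, and the doubly bonded oxygen on C6 stays as drawn.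

With C6 passing from O7 to N9, the chain changes its bonds in the same step: N9-C5 drops to a single bond, C5-C4 rises to a double bond, C4-C1 drops to a single bond, and C1-O7 rises to a double bond. The product `C[N:9](/[CH:5]=[CH:4]\[CH:1]=[O:7])[C:6](=O)c1cccc([N+](=O)[O-])c1` is an amide at N9, which now bears the methyl group, C5 and C6. C1 now bears hydrogen and O7 as an aldehyde group, and N9 and C1 stand cis across the new double bond.

The geometries come from B3LYP-D3(BJ)/def2-SVP; the barriers, electronic energies in the gas phase, count from the reactant at its lowest located minimum. From B3LYP-D3(BJ)/def2-SVP to ωB97M-V/def2-TZVP this step's barrier goes from 11.5 kcal/mol to 11.8 kcal/mol: by +0.3 kcal/mol. In its class, 96 steps computed alike, the same change comes to +2.3 kcal/mol in the median and to between +1.2 kcal/mol and +3.1 kcal/mol in eight of ten: this step lies under the lower end of that span. In eight of ten or more of these steps the class's median, added to the barrier at B3LYP-D3(BJ)/def2-SVP, gave the barrier at ωB97M-V/def2-TZVP to within 1.1 kcal/mol: on a next step of the class computed alike allow for that much. For this step the sum did not come within the allowance: 13.8 kcal/mol, 2.0 kcal/mol from its barrier at ωB97M-V/def2-TZVP; with nothing added the two barriers lie 0.3 kcal/mol apart; this step is one of the 96 steps counted.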